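Which bonds have to be made and broken is read from the labels of `N#[C:6][NH:2]O[CH:7]=[O:8]>>N#[C:6][O:8][C@H:7]1O[NH:2]1`. A class means here the same pattern of bonds that form, break or change their order, between the same elements; its members are steps of two public data sets, computed anew. The reactant is an unbranched chain of six heavy atoms with no ring and no formal charge. At one end stands a cyano group, whose carbon C6 is triply bonded to the terminal nitrogen and singly bonded to N2. N2 bears one hydrogen and is also bonded to an unlabelled oxygen. That oxygen links N2 to C7, the carbon of a formyl group. C7 bears one hydrogen and is doubly bonded to O8, the other end of the chain. Reactant and product are isomers, so the step is the rearrangement of one molecule with nothing gained or lost. Two bonds form and one breaks. N2-C7 forms, and C6-O8 forms. N2-C6 breaks. C7-O8 drops to a single bond. The reacting atoms are thus N2, C6, O8 and C7, and at the saddle point they form a ring of four atoms. The unlabelled oxygen has the same two neighbours, N2 and C7, on both sides of the arrow as drawn, and the triple bond of the cyano group is also drawn unchanged. New in the product is a three-membered oxaziridine ring made of C7, N2 and the unlabelled oxygen. The cyano group is now bonded through C6 to O8, and O8 is the link between that group and the ring. C7, with its hydrogen, is drawn with a defined configuration, and N2 retains its hydrogen.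

Counted from the minimum at the reactant end of the path: electronic energies, gas phase, geometries from B3LYP-D3(BJ)/def2-SVP throughout. This step's barrier reads 79.2 kcal/mol at M06-2X/def2-TZVP and 79.2 kcal/mol at ωB97M-V/def2-TZVP, a move by 0.0 kcal/mol. The class's own record, 96 steps computed alike: a median move of -0.6 kcal/mol, eight of ten from -2.4 kcal/mol to +0.5 kcal/mol: this step lies inside that span. For a next step of this class computed alike: add the class's median to the barrier at M06-2X/def2-TZVP and allow for 1.8 kcal/mol: in eight of ten or more of these steps the sum lay that near the barrier at ωB97M-V/def2-TZVP. For this step the sum is 78.6 kcal/mol and the barrier at ωB97M-V/def2-TZVP 79.2 kcal/mol: 0.6 kcal/mol apart, within the allowance; with nothing added the two barriers lie 0.0 kcal/mol apart; this step is itself among the 96 steps counted.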